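Which bonds do you have to make and break in `CO[C:9](=[CH2:1])[CH-:2][N+:5]#[C:3]c1cccc(C#N)c1>>CO[C:9]1=[CH:2][N:5]=[C:3](c2cccc(C#N)c2)[CH2:1]1`? One bond forms, C3-C1, and no bond breaks. Now read the rest off the drawing: C2-C9 rises to a double bond, C9-C1 drops to a single bond, and C3-N5 is drawn triple on the left and double on the right. The product holds a five-membered ring. The step drawn here, read from left to right, is a 1,5-electrocyclisation of a C-vinyl nitrile ylide.

What sits on the reacting atoms? The methoxy group stands on C9, and the aryl ring with its cyano group stands on C3. C1 is a methylene end, C2 carries the negative formal charge and N5 the positive one. So what is open? How far has the new bond come at the transition state, where does that point lie between the two ends of the step, and how high is the climb?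

A word on terms: the bond orders are of Wiberg's kind, in the IAO basis and the charges are IAO charges, at B3LYP-D3(BJ)/def2-SVP. Now the saddle point: the optimised structure has C3-C1 at 2.45 Å at the transition state and a C3-C1 bond order of 0.29. C3-C1 has covered 24% of the way to its product bond order. What about the bonds that the drawing changes? The same structure shows a C2-C9 bond order of 1.23, a C9-C1 bond order of 1.50 and a C3-N5 bond order of 1.84. C2-N5, drawn single on both sides, shows a C2-N5 bond order of 1.44. So where are you on the path? The saddle point is early, and along the path the bonds change in one stage.

Does the charge change at the two ends of the new bond? C3 goes from a charge of -0.06 e on C3 at the reactant end of the path to a charge of 0.03 e on C3 at the transition state. C1 goes from a charge of -0.42 e on C1 at the reactant end of the path to a charge of -0.41 e on C1 at the transition state.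

How high is the climb, then? Energies are given in electronic energy at ωB97M-V/def2-TZVP//B3LYP-D3(BJ)/def2-SVP in the gas phase and a barrier is counted from the reactant at its lowest located minimum, unless something else is named. The calculation gives a barrier that comes to 11.1 kcal/mol above the reactant at its lowest located minimum, in electronic energy at ωB97M-V/def2-TZVP//B3LYP-D3(BJ)/def2-SVP in the gas phase. And where does the step end? It ends with a reaction energy of -49.9 kcal/mol between the reactant and the product, each at its lowest located minimum, in electronic energy at ωB97M-V/def2-TZVP//B3LYP-D3(BJ)/def2-SVP in the gas phase.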